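How far along its path does the saddle point of this step lie, and where does that place the step among others of its class?

At the reactant end of the path, before any bond has started to change, there are two separate molecules, and the labelled reaction is `C[N-:7][N+:9]#[C:6]c1ccc(F)cc1.[CH2:5]=[O:8]>>C[N:7]1[N:9]=[C:6](c2ccc(F)cc2)[O:8][CH2:5]1`. As drawn, from left to right, this step is a 1,3-dipolar cycloaddition of a nitrile imine to a carbonyl group.

The nitrile imine is an open chain of three reacting atoms: N7, N9 and C6. N7 is the terminal nitrogen; it carries a methyl group and a formal negative charge. N9 is the central atom; it carries a formal positive charge and bears no substituent. It is joined to N7 by a single bond and to C6 by a triple bond. C6 is the terminal carbon, and it carries a fluorophenyl group, with the fluorine para to the ring carbon bonded to C6. The two ends of this chain therefore differ as drawn: a methyl group stands on the nitrogen end and an aryl group on the carbon end.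

The other molecule is formaldehyde, in which C5 is double-bonded to O8. C5 bears two hydrogens and O8 bears no further atom, so the carbonyl group brings no substituent beyond those hydrogens.

Two bonds form. C6-O8 is a new bond between the aryl-bearing carbon and the carbonyl oxygen. N7-C5 is a new bond between the methyl-bearing nitrogen and the carbonyl carbon. No bond breaks as drawn. C6-N9 drops from a triple to a double bond, and O8-C5 drops to a single bond. N7-N9 is drawn as a single bond on both sides.

The product is a neutral five-membered ring, which runs N7, N9, C6, O8, C5 and closes back on N7. In it, C5 is a methylene group between O8 and N7, N7 still bears its methyl group, and C6 still bears its fluorophenyl group.

At the saddle point, the reacting atoms N7, N9, C6, O8 and C5 form a ring of five atoms. A path traced from that point runs down to both of these ends. How much of the change in C6-O8 and N7-C5 has taken place at the saddle point?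

Energies are electronic, at B3LYP-D3(BJ)/def2-SVP in the gas phase, counted from the complex of the two partners; how far a bond has come means the share made of its change in Wiberg bond order between the path's two ends. 5.8 kcal/mol is the barrier, -50.0 kcal/mol the reaction energy. The saddle point in numbers: C6-O8 2.24 Å (bond order 0.18) and N7-C5 2.09 Å (bond order 0.35). At the saddle point the two forming bonds have come 25% of their way on the mean; its class, 62 steps computed alike, has a median of 26%, with eight of ten from 25% to 29%: this step lies at the lower edge of that span, within a point of its end. Halved at the median of their reaction energies, -43.1 kcal/mol, these steps show a median of 26% at the saddle points of the more downhill half and of 27% in the other half: within a point of each other: in this class the two halves do not part; this step is of the more downhill half. Its class beside two others computed alike, in the order of their median reaction energies; each gives that median and the median of how far the bonds have come at the saddle points: this step's own class, 62 steps: -43.1 kcal/mol, 26%; 57 steps of the kind a transfer of two hydrogens from an amine borane to an imine: -19.8 kcal/mol, 38%; 85 steps of the kind a retro-Diels-Alder loss of carbon dioxide from the bicyclic adduct of a 2-pyrone and an alkene: -8.5 kcal/mol, 55%. A next step of this step's class has 3 points to allow for around the class's median: eight of ten or more of its steps keep within that. B3LYP-D3(BJ)/def2-SVP puts this step's reaction energy too high: on the same geometries ωB97M-V/def2-TZVP gives -59.0 kcal/mol. At ωB97M-V/def2-TZVP the median reaction energy for this step's class would be about -51 kcal/mol in place of -43.1 kcal/mol.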